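`Clc1cccc([C@@H:2]([CH:3]=[CH2:5])[O:8][C:1](C(Cl)(Cl)Cl)=[NH:7])c1`

In the reactant, C2 carries a chlorophenyl ring, a hydrogen and O8, and it is joined to C3, which is doubly bonded to the methylene carbon C5. O8 links C2 to C1. C1 bears a trichloromethyl group and is doubly bonded to N7, which carries one hydrogen. C2 is a stereocentre as drawn. The step reads `Clc1cccc([C@@H:2]([CH:3]=[CH2:5])[O:8][C:1](C(Cl)(Cl)Cl)=[NH:7])c1>>Clc1cccc(/[CH:2]=[CH:3]/[CH2:5][NH:7][C:1](C(Cl)(Cl)Cl)=[O:8])c1`.

As drawn, from left to right, this step is a [3,3]-sigmatropic rearrangement of an allylic imidate to an amide (the Overman type).

On the right of the arrow, C5 is a methylene group bound to N7, and C2 is a doubly bonded carbon that still holds the chlorophenyl ring. C1 keeps the trichloromethyl group and now has O8 as its carbonyl oxygen. Comparing the two sides, N7-C5 forms and O8-C2 breaks. In the drawing, C1-O8 rises to a double bond, C2-C3 rises to a double bond, N7-C1 drops to a single bond and C3-C5 drops to a single bond. The atoms N7, C1, O8, C2, C3 and C5 make up a ring of six atoms at the transition state, and the calculation finds it in the chair shape.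

By bond order is meant the Wiberg bond order in the IAO basis. The level is B3LYP-D3(BJ)/def2-SVP in the gas phase and the energies are given in electronic energy, unless something else is named; a barrier is counted from the minimum at the reactant end of the path. The path has a single stage.

Where on the path does the transition state lie? The transition state lies at 41% of the stretch of the path in which the bonds change. And how far have the two bonds that are drawn as forming and breaking changed at that saddle point? The two forming and breaking bonds have made 41% of their change in bond order at the transition state, on average: by that measure (under 40% early, over 60% late) it is central; where it lies on the way, in per cent of the stretch, is another measure.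

The atoms to look at there are N7 with C5, and O8 with C2: 41% into the stretch of the path in which the bonds change, the electronic energy at B3LYP-D3(BJ)/def2-SVP in the gas phase stands at 25.8 kcal/mol above the minimum at the reactant end of the path; N7-C5 is 2.38 Å long (bond order 0.21), O8-C2 is 2.01 Å long (0.34). In the calculation the step has a 25.8 kcal/mol barrier in electronic energy above the minimum at the reactant end of the path at B3LYP-D3(BJ)/def2-SVP in the gas phase. Beside it stands a 32.8 kcal/mol barrier in electronic energy above the minimum at the reactant end of the path at ωB97M-V/def2-TZVP//B3LYP-D3(BJ)/def2-SVP in the gas phase.

Which of the two bonds has come further at this saddle point? O8-C2 is further along than N7-C5 at the transition state. And over the whole stretch, do N7-C5 and O8-C2 change together or one after the other? Along the path N7-C5 lags behind O8-C2. O8-C2 reaches half of its change at 33% of the stretch of the path in which the bonds change, and N7-C5 reaches half of its change at 63% of that stretch.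

Attention now goes back to N7 with C5, and to O8 with C2: 97% into the stretch of the path in which the bonds change, the electronic energy at B3LYP-D3(BJ)/def2-SVP in the gas phase stands at 0.2 kcal/mol above the minimum at the reactant end of the path; N7-C5 is 1.55 Å long (bond order 0.90), O8-C2 is 2.44 Å long (0.03).

The point at 97% of that stretch is not the path's end: its energy stands 24.2 kcal/mol above the minimum at the product end of the path. The calculation gives a reaction energy of -24.0 kcal/mol in electronic energy between the minima at the two ends of the path at B3LYP-D3(BJ)/def2-SVP in the gas phase.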